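`CC(=O)[C:3]1([N+:5](=[O:6])[O-:2])CCCCC[CH2:8]1>>CC(=O)[C:3]1=[CH:8]CCCCC1.[N:5](=[O:6])[OH:2]`

`COC[C:3]1([N+:5](=[O:6])[O-:2])CCCCC[CH2:8]1>>COC[C:3]1=[CH:8]CCCCC1.[N:5](=[O:6])[OH:2]`

The two reactions drawn here belong to one class: read from left to right, each is a five-centre loss of nitrous acid from a nitroalkane.

The single change between the two structures is the group on C3: an acetyl group in the acetyl member, a methoxymethyl group in the methoxymethyl member. Each reactant is a cycloheptane ring that bears this group and a nitro group on the same ring carbon, C3. The nitro nitrogen N5, formally positive, is bonded to C3 and to two oxygens: O6 through a double bond and O2, formally negative, through a single bond. C8 is a ring methylene carbon bonded to C3, and H8 is one of its two hydrogens. In both reactions H8-C8 breaks and H8-O2 forms, while C3-N5 breaks in the same step. C8-C3 rises to a double bond. The changed group stands directly on C3, an atom that loses a bond to N5. The acetyl group is attached through its carbonyl carbon, the methoxymethyl group through its methylene carbon, and none of the bonds within either group is drawn as forming or breaking. The products of each reaction are nitrous acid, in which O2 now carries the former H8, and a cycloheptene that keeps the changed group on C3.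

The level B3LYP-D3(BJ)/def2-SVP and the gas phase apply to every barrier here; no lower barrier is named where the two lie within 1.0 kcal/mol; both members' barriers are counted from the reactant at its lowest located minimum; no structure is optimised anew for the other kind of energy: geometries and harmonic frequencies are those of B3LYP-D3(BJ)/def2-SVP; 298.15 K and 1 atm, ideal gas, are the conditions of the free energies.

In electronic energy the barrier is 38.5 kcal/mol for the acetyl member and 44.4 kcal/mol for the methoxymethyl member, a gap of 5.9 kcal/mol with the acetyl member as the lower.

The acetyl member comes to a barrier of 34.0 kcal/mol in free energy, the methoxymethyl member to one of 39.2 kcal/mol; the acetyl member's is the lower by 5.2 kcal/mol.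

The acetyl member's barrier moves by -4.5 kcal/mol from electronic energy to free energy, the methoxymethyl member's by -5.2 kcal/mol; the methoxymethyl member's barrier less the acetyl member's makes a gap of +5.9 kcal/mol before the change and of +5.2 kcal/mol after, a move of 0.7 kcal/mol.

Across 88 counted pairs of 93 reactions in this class, the sizes of the moves have these medians: 5.3 kcal/mol for a barrier, 0.5 kcal/mol for a gap; for eight of ten gaps the move is 1.0 kcal/mol or less; the order that is called in electronic energy, in 46 pairs, stands in free energy in 41, is turned round in none and is too close to call in 5; this pair is one of those counted.

When a further pair of the class is taken up, carry the gap over from electronic energy to free energy unchanged and allow 1.0 kcal/mol, which covers eight cases of ten; the barriers themselves move at least twice as far: 5.3 kcal/mol in the median against 0.5 kcal/mol; the 1.0 kcal/mol comes from the spread of the gaps' moves and says nothing of the error of the harmonic treatment.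

This pair's own move of the gap, 0.7 kcal/mol, lies within the 1.0 kcal/mol that covers eight cases of ten; the pair's order holds: the acetyl member has the lower barrier in electronic energy and in free energy.

How often such an estimate holds was counted on some computed cases of the class; for further cases it may hold less often.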